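The question: what bonds does this step make between its two partners, and how does the step stand within its class? In `C[C:2]#[N+:6][S-:9].C/[CH:4]=[N:1]/c1ccccc1>>C[C:2]1=[N:6][S:9][N:1](c2ccccc2)[C@@H:4]1C`, a methyl group sits on C2, a methyl group and a hydrogen sit on C4, and a phenyl ring sits on N1. The step drawn here, read from left to right, is a 1,3-dipolar cycloaddition of a nitrile sulfide to an imine. This way round is one of two ways in which these two partners could add; calculation alone does not settle which way such partners take in an experiment. The nitrile sulfide `C[C:2]#[N+:6][S-:9]` is an open chain of C2, N6 and S9, with a triple bond C2-N6, a positive formal charge on N6 and a negative formal charge on S9. The imine `C/[CH:4]=[N:1]/c1ccccc1` has the double bond C4-N1. The product `C[C:2]1=[N:6][S:9][N:1](c2ccccc2)[C@@H:4]1C` is a neutral five-membered ring with no formal charges, its ring atoms in the order C2, N6, S9, N1, C4. Two bonds are new on the product side: C2-C4 joins the two carbons, and S9-N1 joins sulfur to the imine nitrogen. No bond between labelled atoms is gone. C2-N6 is a double bond in the ring, and C4-N1 drops to a single bond. N1 carries three single bonds, to the phenyl ring, S9 and C4. C4 bears the methyl group, a hydrogen, N1 and C2, and the product is drawn with one defined configuration at this carbon. Only the level of the energy changes: the geometries are those of B3LYP-D3(BJ)/def2-SVP; reaction energies are differences between the separate, relaxed molecules of the two sides; the energies are electronic, in the gas phase. This step's reaction energy reads -27.4 kcal/mol at M06-2X/def2-TZVP and -32.8 kcal/mol at ωB97M-V/def2-TZVP: the reaction energy shifts by -5.4 kcal/mol. Among the 69 steps counted for this class, the median shift is -4.5 kcal/mol, with eight of ten between -5.3 kcal/mol and -3.7 kcal/mol; not among those counted, this step lies under that span. Given a further step of the class, the class's rule gives its reaction energy at ωB97M-V/def2-TZVP as the one at M06-2X/def2-TZVP less 4.5 kcal/mol; the margin is 0.8 kcal/mol, that span's farthest reach from its median; it is the shift's spread that the margin measures: how near either level comes to the true value is another matter. Worked on this step, -27.4 kcal/mol less 4.5 kcal/mol makes -31.9 kcal/mol; the value computed at ωB97M-V/def2-TZVP is -32.8 kcal/mol, 0.9 kcal/mol away, outside the margin.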